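`CC(C)[C:9](/[CH:8]=[N:2]/C)=[C:5](\C)[CH3:7]`

The question is what replacing the isopropyl group on C9 by a methoxycarbonyloxy group does to the hydrogen shift from C7 to N2, in its barrier and at its transition state.

In `CC(C)[C:9](/[CH:8]=[N:2]/C)=[C:5](\C)[CH3:7]` the nitrogen N2 carries a methyl group and is double-bonded to C8, C8 is bonded to C9, and C9 is double-bonded to C5. C5 bears two methyl groups, and one of them is C7, which holds H7. C9 also carries the isopropyl group, and `COC(=O)O[C:9](/[CH:8]=[N:2]/C)=[C:5](\C)[CH3:7]` differs only there, with a methoxycarbonyloxy group bonded through oxygen. The step is drawn as `CC(C)[C:9](/[CH:8]=[N:2]/C)=[C:5](\C)[CH3:7]>>CC(C)/[C:9](=[CH:8]/[NH:2]C)[C:5](C)=[CH2:7]`. H7-C7 breaks and H7-N2 forms, while C7-C5 and C9-C8 each rise to a double bond and C5-C9 and C8-N2 each drop to a single bond. The varied group stands on C9, in the middle of the chain from C7 to N2.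

The forecaster reasoned that the isopropyl group would press against the methyl on C5 in the reactant and that this contact would ease along the path. The forecaster reasoned that the oxygen on C9 of the other member would stabilise the reactant through conjugation with the imine (a mistake, since that oxygen is conjugated with the C5-C9 double bond and only cross-conjugated with the imine), and that this supposed gain would be lost as the imine turned into an amine. The pull of that oxygen on the electrons of the carbon framework should add to the barrier as well. The forecaster expected the isopropyl member to have the lower barrier, and it guessed the size of the gap by weighing these effects.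

Barriers are counted from the reactant at its lowest located minimum; unless something else is named they are given in electronic energy, in the gas phase, at ωB97M-V/def2-TZVP//B3LYP-D3(BJ)/def2-SVP. On the order of the two members, the blind forecast that the isopropyl member would have the lower barrier holds: the barrier in electronic energy above the reactant at its lowest located minimum at ωB97M-V/def2-TZVP//B3LYP-D3(BJ)/def2-SVP in the gas phase for the methoxycarbonyloxy member, 31.0 kcal/mol, is higher than that for the isopropyl member, 27.9 kcal/mol. The blind forecast of 2.0 kcal/mol for the gap by which the isopropyl member would lie below the other, both barriers taken in electronic energy above the reactant at its lowest located minimum at ωB97M-V/def2-TZVP//B3LYP-D3(BJ)/def2-SVP in the gas phase, came out 1.1 kcal/mol too small, which counts as a hit. In the calculation, the barrier in electronic energy above the reactant at its lowest located minimum at ωB97M-V/def2-TZVP//B3LYP-D3(BJ)/def2-SVP in the gas phase of the methoxycarbonyloxy member lies 3.1 kcal/mol above that of the isopropyl member.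

The two transition states come next, and with them the two bonds at H7. Bond orders are Wiberg bond orders in the IAO basis, at B3LYP-D3(BJ)/def2-SVP. At the transition state of the isopropyl member, H7-C7 and H7-N2 are about equally far along, and H7-C7 and H7-N2 are about equally far along at the transition state of the methoxycarbonyloxy member. The two members are about the same in the mean share of their change in bond order that the two forming and breaking bonds have made, the share of its change in bond order that H7-N2 has made, the share of its change in bond order that H7-C7 has made and the synchronicity, all at the transition state. On the place of the saddle point along the path, the transition state is central in both members.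

The step ends in `C=C(C)/C(=C\NC)C(C)C` and `C=C(C)/C(=C\NC)OC(=O)OC`, and the reaction energy in electronic energy between the separate, relaxed molecules of the two sides at ωB97M-V/def2-TZVP//B3LYP-D3(BJ)/def2-SVP in the gas phase for the methoxycarbonyloxy member, 5.3 kcal/mol, is higher than that for the isopropyl member, 2.8 kcal/mol. For comparison, the barrier in electronic energy above the reactant at its lowest located minimum at B3LYP-D3(BJ)/def2-SVP in the gas phase for the isopropyl member, 24.0 kcal/mol, is lower than that for the methoxycarbonyloxy member, 27.2 kcal/mol.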